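The ring of atoms in which the bonds change has to be read from the reaction as drawn: `C[C:7](=[O:9])[O:3][CH2:4][CH2:6]c1ccccn1>>C[C:7]([OH:9])=[O:3].c1ccc([CH:6]=[CH2:4])nc1`. As drawn, from left to right, this step is an ester pyrolysis (syn elimination of an acid from a carboxylic or carbonic ester). At the saddle point the reacting atoms form a ring of six atoms, which runs through H6, C6, C4, O3, C7 and O9 and closes between O9 and H6.

The reactant is the acetate ester of an alcohol whose two-carbon chain ends on a pyridine ring. C7 is the carbonyl carbon of the ester group; it bears a methyl group, a double bond to O9 and a single bond to O3. O3 links C7 to the methylene carbon C4. C4 is bonded to C6, also a methylene carbon, and C6 bears H6, one further hydrogen and the pyridine ring, attached through the ring carbon next to the nitrogen. The pyridine ring has five carbons and one nitrogen. Neither this ring nor the methyl group on C7 holds a reacting atom.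

Two bonds break: H6-C6 and C4-O3. One bond forms: H6-O9. C6-C4 rises to a double bond, and this is the new vinyl group of the vinylpyridine, in which C6 now bears one hydrogen and the ring, and C4 two hydrogens. O3-C7 rises to a double bond and C7-O9 drops to a single bond. The ester group has then become acetic acid, with O9 as its hydroxyl oxygen bearing H6 and O3 as its carbonyl oxygen.

B3LYP-D3(BJ)/def2-SVP, gas phase, for energies, geometries and harmonic frequencies alike; in this class one molecule passes through the saddle point, and both barriers count from the reactant at its lowest located minimum. Added here is the change in zero-point energy, the energy that a molecule's vibrations keep even at absolute zero. The barrier goes from 42.4 kcal/mol in electronic energy to 37.9 kcal/mol with zero-point energy: by -4.5 kcal/mol. 208 reactions of the class are counted: their median correction is -4.7 kcal/mol, and four of five run from -5.1 kcal/mol to -4.2 kcal/mol. For a further reaction of the class: its electronic barrier less 4.7 kcal/mol, margin 0.5 kcal/mol: enough in at least four of five counted reactions. For this reaction the median correction gives 37.7 kcal/mol, the computed barrier 37.9 kcal/mol: a gap of 0.2 kcal/mol, inside the margin.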